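`CO/[CH:1]=[CH:9]/[CH:4]=[CH2:6].C/[CH:2]=[CH:7]/C#N`

One group separates the two reactions: on C1 the diene `[CH2:6]=[CH:4]/[CH:9]=[CH:1]/OC` holds a methoxy group, and the diene `C=C/C=C/Cl` holds a chlorine atom, which gives the chloro member its name. Everything else is shared, including the other reactant `C/[CH:2]=[CH:7]/C#N`, where C2 holds a methyl group and C7 holds the cyano group.

What must happen can be read off the drawing. C6-C2 forms and C1-C7 forms. C4-C9 rises to a double bond, while C9-C1, C6-C4 and C2-C7 each drop to a single bond. The product holds a six-membered ring. So the changed group stands directly on an atom that gains a bond, while C6, the other end of the diene, is a bare methylene.

What has to be known? How high is the barrier in each member? Does a change on C1 reach only the bond at C1, or also the bond at the methylene end? What charge sits on the reacting atoms at the transition state?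

The barrier comes at the start, and it needs a convention: the level is ωB97M-V/def2-TZVP//B3LYP-D3(BJ)/def2-SVP in the gas phase and the energies are given in electronic energy, unless something else is named; a barrier is counted from the separated molecules. In the calculation, from the methoxy member to the chloro member the barrier in electronic energy above the separated molecules at ωB97M-V/def2-TZVP//B3LYP-D3(BJ)/def2-SVP in the gas phase goes up by 1.9 kcal/mol, from 18.7 kcal/mol to 20.6 kcal/mol.

A difference in barrier leaves open where in the structure it sits. For the transition states, bond orders are Wiberg bond orders in the IAO basis and charges are IAO charges, at B3LYP-D3(BJ)/def2-SVP. The bond on the changed atom is C1-C7. How far has it come in each member? The share of its change in bond order that C1-C7 has made at the transition state of the methoxy member, 22%, is smaller than that at the transition state of the chloro member, 28%. And what of the other new bond, out at the methylene end? The two members are about the same in the share of its change in bond order that C6-C2 has made, the charge on C6 and the charge on C2, all at the transition state. Within each member, which new bond has come further? At the transition state of the methoxy member, C6-C2 is further along than C1-C7, and at the transition state of the chloro member, C6-C2 is further along than C1-C7. Where on the path do these saddle points stand? The transition state is early in both members.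

Where does each step end? The calculation has it that the reaction energy in electronic energy between the separate, relaxed molecules of the two sides at ωB97M-V/def2-TZVP//B3LYP-D3(BJ)/def2-SVP in the gas phase for the methoxy member, -40.5 kcal/mol, is higher than that for the chloro member, -44.8 kcal/mol. And the barriers at the level used for the geometries? There, the barrier in electronic energy above the separated molecules at B3LYP-D3(BJ)/def2-SVP in the gas phase for the chloro member, 14.1 kcal/mol, is higher than that for the methoxy member, 12.0 kcal/mol.

Now the charges, beginning at the atom that holds the group. The charge on C1 at the transition state of the methoxy member, 0.11 e, is more positive than that at the transition state of the chloro member, -0.12 e. The atom it is bonding to, C7, is the next to check. The charge on C7 at the transition state of the methoxy member, -0.26 e, is more negative than that at the transition state of the chloro member, -0.21 e.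

Does the charge on C7 go along with the barrier in this pair?

In this pair the lower barrier in electronic energy above the separated molecules at ωB97M-V/def2-TZVP//B3LYP-D3(BJ)/def2-SVP in the gas phase goes with the more negative charge on C7 at the transition state.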